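`C[c:6]1[n:10][n:1][cH:5][n:7][n:9]1.[CH:11]#[CH:4]>>C[C@@:6]12[N:10]=[N:1][C@@H:5]([N:7]=[N:9]1)[CH:4]=[CH:11]2`

`C[c:6]1[n:10][n:1][cH:5][n:7][n:9]1.CS[C:4]#[CH:11]>>CS[C:4]1=[CH:11][C@:6]2(C)[N:10]=[N:1][C@H:5]1[N:7]=[N:9]2`

The pair shown is made of two reactions of a single class: each time, from left to right as drawn, a Diels-Alder reaction of an azine with an alkyne.

The hydrogen member has a hydrogen on C4 of the alkyne, and the methylthio member has a methylthio group there; that is the one change between the two structures. On the left of each reaction stand two molecules: an alkyne and an azine, a six-membered ring of four nitrogens and two carbons with a methyl group on one carbon. On the right stands one bridged molecule. Its bridgeheads are C6 and C5, joined by three two-atom bridges: N10-N1, N9-N7 and C11-C4. The right-hand side has two new bonds that the left-hand side lacks, C6-C11 and C5-C4. The triple bond C11-C4 becomes a double bond. The ring bonds C6-N9, C6-N10, N7-C5 and N1-C5 drop to single bonds, while N9-N7 and N10-N1 rise to double bonds. The drawing breaks no bond outright. On the left-hand side, the sulfur of the methylthio group is bonded to C4, a carbon of the triple bond. On the right-hand side, it is bonded to that same C4, now a carbon of the double bond and the end of the new C5-C4 bond. So the changed group stands directly on an atom whose bonds change, on both sides.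

Neither the kind of energy nor the medium changes: each number is an electronic reaction energy in the gas phase; for both members the reaction energy is taken between the separate, relaxed molecules of the two sides, right-hand side less left-hand side; the structures of reactants and products were optimised once, at B3LYP-D3(BJ)/def2-SVP, and both levels use them; two reaction energies within 1.0 kcal/mol of each other are too close to call; otherwise the more negative one is named as the lower.

The hydrogen member's reaction energy at B3LYP/def2-SVP amounts to -35.6 kcal/mol, the methylthio member's to -33.2 kcal/mol; the difference comes to 2.4 kcal/mol, and the lower value belongs to the hydrogen member.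

At B3LYP-D3(BJ)/def2-SVP, -41.8 kcal/mol is computed as the reaction energy of the hydrogen member, -41.8 kcal/mol as that of the methylthio member, one and the same value to the tenth: no lower member is named.

Subtracting the hydrogen member's reaction energy from the methylthio member's gives the energy of a formal exchange: the methylthio member's reaction forwards, the hydrogen member's backwards.

The shifts from B3LYP/def2-SVP to B3LYP-D3(BJ)/def2-SVP are -6.2 kcal/mol (the hydrogen member) and -8.6 kcal/mol (the methylthio member): the difference goes from +2.4 kcal/mol to 0.0 kcal/mol, a change of 2.4 kcal/mol.

In this class, where 100 pairs of 84 reactions are counted, a pair's difference changes by a median of 0.9 kcal/mol, against 8.2 kcal/mol for a reaction energy alone, both as sizes; in eight pairs out of ten the change is 2.0 kcal/mol or less; for the 85 pairs that can be ranked at B3LYP/def2-SVP, the ranking at B3LYP-D3(BJ)/def2-SVP is the same in 81, reversed in none and too close to call in 4; this pair is one of the pairs counted for the class.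

If a further pair from the class is to be judged, take the difference at B3LYP-D3(BJ)/def2-SVP to be its value at B3LYP/def2-SVP: within 2.0 kcal/mol of that value eight times out of ten; in 81 of the 85 ranked pairs the lower member stays the same; for a single reaction energy the median shift is 8.2 kcal/mol: at least twice a difference's 0.9 kcal/mol; the counts compare one setting with the other and give no verdict on either level.

The rule, applied to this pair, misses by 2.4 kcal/mol, outside the 2.0 kcal/mol allowed; the ranking that can be given at B3LYP/def2-SVP, with the hydrogen member lower, is too close to call at B3LYP-D3(BJ)/def2-SVP.

How often such an estimate holds was counted on some computed cases of the class; for further cases it may hold less often.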